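`C/[N:7]=[N+:1](\C)[N-:5]c1ccccc1.C[C:6]#[CH:3]>>C[N:7]1[N:1](C)[N:5](c2ccccc2)[CH:3]=[C:6]1C`

`C/[N:7]=[N+:1](\C)[N-:5]c1ccc(Br)cc1.C[C:6]#[CH:3]>>C[N:7]1[N:1](C)[N:5](c2ccc(Br)cc2)[CH:3]=[C:6]1C`

The pair shown is made of two reactions of a single class: from left to right as drawn, a 1,3-dipolar cycloaddition of an azimine to an alkyne each time.

The 4-bromophenyl member carries a bromine atom where the phenyl member carries a hydrogen atom: at position four of the benzene ring, the ring carbon opposite the one bonded to N5. The left-hand side of each reaction holds two molecules. In the first, N1 stands between two nitrogen atoms, joined to N7 by a double bond and to N5 by a single bond. N1 bears a methyl group and the formal positive charge, N5 bears the benzene ring and the formal negative charge, and N7 bears a methyl group. The second molecule is propyne, whose triple bond joins C6, which bears a methyl group, to C3, which bears a hydrogen atom. The right-hand side of each reaction holds one uncharged molecule with a ring of five atoms, running N7, N1, N5, C3, C6. Two bonds are new on that side, N7-C6 and N5-C3, and in both members they are the same. No pair of bonded atoms is parted. N7-N1 drops to a single bond, and C6-C3, a triple bond on the left-hand side, stands as a double bond on the right-hand side. On both sides the benzene ring is bonded directly to N5, an atom with a new bond, and the bromine atom lies further off, across that ring.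

Lower means further towards the negative; at 1.0 kcal/mol or less apart, two reaction energies are too close to call; only the level changes; the reaction energies stay electronic and in the gas phase; either member's reaction energy is a difference between the separate, relaxed molecules of the two sides: right-hand side less left-hand side; the structures of reactants and products were optimised once, at B3LYP-D3(BJ)/def2-SVP, and both levels use them.

At B3LYP/def2-SVP the reaction energy of the phenyl member is -58.5 kcal/mol and that of the 4-bromophenyl member -47.1 kcal/mol; the difference comes to 11.4 kcal/mol, and the lower value belongs to the phenyl member.

For the reaction energy at B3LYP-D3(BJ)/def2-SVP the calculation returns -65.6 kcal/mol for the phenyl member and -54.9 kcal/mol for the 4-bromophenyl member: a difference of 10.7 kcal/mol, and the phenyl member lies lower.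

The difference, the 4-bromophenyl member's reaction energy less the phenyl member's, is itself a reaction energy: that of a formal exchange, the 4-bromophenyl member's reaction run forwards and the phenyl member's run backwards.

The shifts from B3LYP/def2-SVP to B3LYP-D3(BJ)/def2-SVP are -7.1 kcal/mol (the phenyl member) and -7.8 kcal/mol (the 4-bromophenyl member): the difference goes from +11.4 kcal/mol to +10.7 kcal/mol, a change of 0.7 kcal/mol.

From 377 reactions of this class 570 pairs were formed and counted: this change of level shifts a reaction energy by 8.0 kcal/mol and the difference within a pair by 0.4 kcal/mol, median sizes; in eight pairs out of ten the difference changes by at most 0.9 kcal/mol; for the 460 pairs that can be ranked at B3LYP/def2-SVP, the ranking at B3LYP-D3(BJ)/def2-SVP is the same in 424, reversed in none and too close to call in 36; this pair is part of that count.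

For a pair of the class that was not counted, the difference at B3LYP-D3(BJ)/def2-SVP can be put equal to the one at B3LYP/def2-SVP, a rule that is off by 0.9 kcal/mol or less eight times out of ten; the lower member stays the lower in 424 of 460 pairs that can be ranked; for a single reaction energy the median shift is 8.0 kcal/mol, two times the difference's 0.4 kcal/mol or more; agreement between the two settings is counted; the accuracy of either level is a separate matter.

The rule, applied to this pair, misses by 0.7 kcal/mol, within the 0.9 kcal/mol allowed; and the phenyl member keeps the lower reaction energy from B3LYP/def2-SVP to B3LYP-D3(BJ)/def2-SVP.

How often such an estimate holds was counted on some computed cases of the class; for further cases it may hold less often.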